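In `CCC/[C:7](C)=[S+:5]/[O-:2].c1coc(C[C:3]#[CH:1])n1>>CCC[C@@:7]1(C)[S:5][O:2][C:3](Cc2ncco2)=[CH:1]1`, C7 carries a methyl group and a propyl group and is double-bonded to S5, which in turn carries O2; as drawn, S5 has a positive formal charge and O2 a negative one. These three atoms form an open chain, with C7 at one end and O2 at the other. The partner molecule is an alkyne: C1 bears a hydrogen, and C3 bears a methylene group. That methylene group links C3 to an oxazole ring, at the ring carbon that stands between the ring nitrogen and the ring oxygen.

The two molecules join at both ends of the chain: C7-C1 forms at the hydrogen-bearing carbon of the alkyne, and O2-C3 forms at the carbon bearing the methylene group. In the same step, C7-S5 drops to a single bond, and C1-C3 drops from a triple to a double bond. The product holds a new ring of five atoms, in which S5 lies between C7 and O2 and a double bond joins C1 and C3. C7 now bears four different groups, and the drawing gives it one configuration; the formal charges are gone.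

We have computed 35 reactions of this reaction's class ourselves and counted them into a card (a summary in numbers, counted over reactions of one class); as drawn, each of them is a 1,3-dipolar cycloaddition of a sulfine (a thiocarbonyl oxide) to an alkyne; without exception they pair a thiocarbonyl S-oxide with a terminal alkyne; of each the card counts the path that bonds the substituted carbon of the alkyne to the oxygen end of the dipole. All energies here are electronic, at ωB97M-V/def2-TZVP//B3LYP-D3(BJ)/def2-SVP in the gas phase, and a barrier is measured from the separated molecules. The card's median barrier is 20.0 kcal/mol, and eight of ten of its barriers lie between 18.5 kcal/mol and 23.1 kcal/mol. The card checks itself: one member is left out and estimated by the median of the rest, and so each in turn; the mean miss is 1.4 kcal/mol, and for 66% of the members the estimate comes within two kcal/mol. Estimated from the other members alone, this reaction's barrier is 19.9 kcal/mol. This reaction's calculated barrier is 22.8 kcal/mol. Against the card's middle eight tenths this barrier lies inside the span. The estimate is 2.9 kcal/mol too low; this miss is larger than the card's mean error, 1.4 kcal/mol. At the saddle point, C7-C1 measures 2.11 Å to 2.25 Å in eight of ten of the card's reactions, 2.15 Å by the card's estimate and 2.15 Å in the calculation; O2-C3 measures 2.08 Å to 2.35 Å in eight of ten of the card's reactions, 2.26 Å by the card's estimate and 2.23 Å in the calculation.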